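Student: In `Cc1cc(F)c[n:6]c1.Clc1ccc([C:2](=[O:9])[O:5][OH:1])cc1>>Cc1cc(F)c[n+:6]([O-:1])c1.Clc1ccc([C:2]([OH:9])=[O:5])cc1`, which bonds have to be made and which have to be broken?

Tutor: N6-O1 and H1-O9 have to be made, and O1-H1 and O1-O5 have to be broken. The step drawn here, read from left to right, is an oxidation of a pyridine at nitrogen to its N-oxide by a peracid. Take the two molecules in turn. The pyridine `Cc1c[n:6]cc(F)c1` has a six-membered ring, and N6 is its ring nitrogen. N6 carries neither a hydrogen nor a substituent. A ring carbon with a hydrogen stands on each side of it. The next carbon on one side holds the fluorine, the next carbon on the other side holds the methyl group, and one further ring carbon lies between those two. The peracid `[O:9]=[C:2]([O:5][OH:1])c1ccc(Cl)cc1` has a benzene ring with a chlorine para to the ring carbon that holds C2. C2 has a double bond to O9 and a single bond to O5. O5 is bonded to O1, and O1 bears H1, which makes O1 the outer oxygen of the peroxy chain. In the step O1 parts from O5 as O1-O5 breaks, and the new N6-O1 bond joins it to the pyridine. H1 parts from O1 as O1-H1 breaks, and the new H1-O9 bond places it on the other oxygen of the group. One product has O1 on N6, with a formal positive charge on N6 and a formal negative charge on O1. The other is a carboxylic acid: C2-O9 drops to a single bond, O9 bears the former H1, and O5-C2 rises to a double bond.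

The two barriers are taken from the separated molecules; one level serves throughout, B3LYP-D3(BJ)/def2-SVP, for geometries and harmonic frequencies too; free energies are for ideal gases at 1 atm each, 298.15 K; in this class two molecules meet at the saddle point. Three terms lead from the electronic barrier to the free energy of activation: zero-point energy, thermal enthalpy, and minus the temperature times the entropy, each as a change. In free energy the barrier of this step reads 21.1 kcal/mol, in electronic energy 11.3 kcal/mol: they differ by the correction, +9.8 kcal/mol. +10.0 kcal/mol is the entropy term by itself: where two molecules moved and turned freely, one unit does so at the saddle point, and the rest has become vibration. The corrections of 58 counted steps of the class have a median of +10.2 kcal/mol; four fifths lie from +9.7 kcal/mol to +12.4 kcal/mol; the step told here lies inside that range. The rule to carry over: electronic barrier plus 10.2 kcal/mol gives the barrier in free energy, within 2.2 kcal/mol for at least four in five counted steps. 11.3 kcal/mol plus 10.2 kcal/mol makes 21.5 kcal/mol; computed: 21.1 kcal/mol; the gap, 0.4 kcal/mol, lies inside the margin.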